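Read the groups at the reacting atoms off this drawing: `COC(=O)C[n:5]1[n:6][c:4](-c2ccccc2)[o:3][c:8]1=O>>COC(=O)C[N-:5][N+:6]#[C:4]c1ccccc1.O=[C:8]=[O:3]`.

The step drawn here, read from left to right, is a loss of carbon dioxide from a 1,3,4-oxadiazol-2(3H)-one to a nitrile imine.

What do you have on the left? You have one molecule, built round a five-membered ring. Look at the two ring carbons first. C4 carries a phenyl group. C8 carries a carbonyl oxygen outside the ring, drawn with a double bond. What sits on the ring nitrogens? N5 carries a methylene group, and that methylene group leads on to a methyl ester. O3 is the ring oxygen, joined to both C4 and C8.

What do you have on the right? You have two molecules. One is carbon dioxide, made up of C8, O3 and the carbonyl oxygen from the left side. The other is an open chain with the phenyl group at one end and the methyl ester at the other.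

Which bonds are gone? Two bonds break, C4-O3 and N5-C8, and with those two cuts the ring is open. Is any pair of atoms newly joined? None is: each bond on the right links two atoms that were already bonded on the left. What you do see is a new drawn order on two of those bonds. C4-N6 stands as a triple bond in the chain, and C8-O3 stands as a double bond in carbon dioxide. And the formal charges? The reactant bears none. In the chain, N5 bears a negative formal charge and N6 a positive one.

In this class one molecule becomes two; for both reaction energies the reactant side's energy is taken off the product side's: a difference between the separate, relaxed molecules of the two sides; everything here is at B3LYP-D3(BJ)/def2-SVP in the gas phase, the geometries and harmonic frequencies too; 298.15 K, every species an ideal gas at 1 atm. This step has an electronic reaction energy of 46.5 kcal/mol; in free energy it stands at 31.5 kcal/mol: a correction of -15.0 kcal/mol. By itself the entropy term is -12.4 kcal/mol: each of the two products has translation and rotation of its own, where the one reactant had a single share; the remaining -2.6 kcal/mol of the correction comes from zero-point energy and thermal enthalpy. Over 8,144 computed steps of every class in which one molecule becomes two (up to 24 non-hydrogen atoms), -15.1 kcal/mol is the median correction, and from -17.1 kcal/mol to -13.3 kcal/mol lie four in five; for a step whose class is not counted, that gives: electronic reaction energy less 15.1 kcal/mol, margin 2.0 kcal/mol. The margin is too narrow for some kinds of splitting, though, which take off about 18 kcal/mol. -16.4 kcal/mol is the median correction of 111 counted steps of this one class; four in five of them lie from -16.9 kcal/mol to -15.7 kcal/mol; this step lies over that range. To estimate the reaction energy in free energy of a further step of this class, take 16.4 kcal/mol off its electronic reaction energy and allow 0.7 kcal/mol, that range's farthest reach from its median; neither margin says how accurate a reaction energy is at this level: each measures the spread of the correction. On this step the coarser rule gives 31.4 kcal/mol against 31.5 kcal/mol computed: 0.1 kcal/mol apart, inside the coarser rule's margin of 2.0 kcal/mol. The class's rule, worked likewise: 46.5 kcal/mol less 16.4 kcal/mol gives 30.1 kcal/mol, 1.4 kcal/mol from the computed 31.5 kcal/mol, outside the class's margin of 0.7 kcal/mol; of the two the rule by the count of molecules lands nearer.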